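Look at the groups on the reacting atoms of `C[S:3][O:9][C@@H:7](C)[C:5]#[C:4]c1c(F)c(F)c(F)c(F)c1F>>C[S@@:3](=[O:9])[C:4](c1c(F)c(F)c(F)c(F)c1F)=[C:5]=[CH:7]C`, and you find a methyl group on S3, a methyl group and one hydrogen on C7, and a phenyl ring bearing five fluorine atoms on C4. The step drawn here, read from left to right, is a [2,3]-sigmatropic rearrangement of a propargylic sulfenate to an allenyl sulfoxide.

What is the molecule on the left? It is an open chain: S3 is bonded to O9, O9 to C7, and C7 to C5, and C5 is joined to C4 by a carbon-carbon triple bond. C5 carries no substituent; its two neighbours are C7 and C4. And the molecule on the right? Here S3 is a sulfoxide sulfur, doubly bonded to O9 and singly bonded to C4, while C4, C5 and C7 make up an allene with C5 as its middle atom.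

Which bond is new on the product side? C4-S3 forms, between the sulfur and the ring-bearing carbon of the former triple bond. Which bond is gone? C7-O9 breaks, and C7 keeps no bond to oxygen. C5-C7 rises to a double bond, and O9-S3 rises to a double bond as well. C4-C5 is drawn triple on the left and double on the right. Where is the stereochemistry marked? At C7 in the reactant and at S3 in the product. At the transition state, the reacting atoms form a ring of five atoms: S3, O9, C7, C5 and C4.

Reaction energies are differences between the reactant and the product, each at its lowest located minimum; only the level of the energy changes: the geometries are those of B3LYP-D3(BJ)/def2-SVP; the comparison is of electronic energies in the gas phase. For this step the calculation gives a reaction energy of 9.6 kcal/mol at B3LYP-D3(BJ)/def2-SVP and of 0.0 kcal/mol at ωB97M-V/def2-TZVP, a shift of -9.6 kcal/mol. Within the class, over 89 counted steps, the median shift is -7.8 kcal/mol and eight of ten fall between -9.2 kcal/mol and -6.7 kcal/mol; this step, one of those counted, lies under that span. Given a further step of the class, its reaction energy at B3LYP-D3(BJ)/def2-SVP less 7.8 kcal/mol stands for the one at ωB97M-V/def2-TZVP, give or take 1.4 kcal/mol, that span's farthest reach from its median; it is the shift's spread that the margin measures: how near either level comes to the true value is another matter. Worked on this step, 9.6 kcal/mol less 7.8 kcal/mol makes 1.8 kcal/mol, where ωB97M-V/def2-TZVP gives 0.0 kcal/mol; the difference, 1.8 kcal/mol, is outside the margin.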